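`CN(C)C(=O)[C:1]1=[CH:8][C@@H:5](C)[O:9]1`

A dimethylamide group sits on C1 and a methyl group on C5 in the reaction as drawn: `CN(C)C(=O)[C:1]1=[CH:8][C@@H:5](C)[O:9]1>>CN(C)C(=O)[C:1](/[CH:8]=[CH:5]/C)=[O:9]`. As drawn, from left to right, this step is a four-electron ring opening of a 2H-oxete.

What is the reactant? It is a neutral molecule built on a four-membered ring of three carbons and one oxygen, and that ring holds one carbon-carbon double bond. Going round the ring, the atoms are C1, C8, C5 and O9, and O9 closes back onto C1. C1 is bonded to O9, carries the double bond to C8, and bears the carbonyl carbon of the dimethylamide group. C8 bears one hydrogen. C5 is the saturated ring carbon: it bears the methyl group and one hydrogen, is bonded to O9, and is a stereocentre as drawn.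

Which bonds change? O9-C5 breaks, and that opens the ring. O9-C1 rises to a double bond. C8-C5 rises to a double bond. C1-C8 drops to a single bond. These are all four bonds of the ring, and O9-C5 is the one among them that breaks.

What stays as it is? The dimethylamide group remains on C1, with its own carbonyl and its nitrogen drawn alike on both sides. The methyl group remains on C5, and C5 and C8 each keep their hydrogen.

What is new in the product? The chain is open, and the stereocentre at C5 is gone. C1 is now a ketone carbon with O9 as its carbonyl oxygen, next to the carbonyl carbon of the dimethylamide group. C8 and C5 are the two carbons of a new alkene, drawn trans: C1 and the methyl group stand on opposite sides of C8-C5.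

Barriers from the reactant at its lowest located minimum, in electronic energy, in the gas phase, on geometries optimised at B3LYP-D3(BJ)/def2-SVP. This step's barrier reads 22.4 kcal/mol at B3LYP-D3(BJ)/def2-SVP and 20.8 kcal/mol at B3LYP-D3(BJ)/def2-TZVP, a move by -1.6 kcal/mol. Eight of ten of the 206 steps of its class computed alike show a move between -2.4 kcal/mol and -1.3 kcal/mol, with a median of -1.8 kcal/mol: this step lies inside that span. What to allow for on a next step of this class computed alike: 0.6 kcal/mol around the barrier at B3LYP-D3(BJ)/def2-SVP with the class's median added, as in eight of ten or more of these steps. Held against this step: the sum, 20.6 kcal/mol, lies 0.2 kcal/mol from the barrier at B3LYP-D3(BJ)/def2-TZVP, 20.8 kcal/mol: inside the allowance.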